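Look at `Fc1ccc([N:4]=[N+:9]=[N-:5])cc1.O=C[CH:2]=[CH2:6]>>O=C[C@H:2]1[N:5]=[N:9][N:4](c2ccc(F)cc2)[CH2:6]1` and ask what sits on the reacting atoms. N4 carries a phenyl ring with a fluorine para to it, C2 carries a formyl group and one hydrogen, and C6 is a methylene end. As drawn, from left to right, this step is a 1,3-dipolar cycloaddition of an azide to an alkene. What are the two molecules? On the left stands an aryl azide, a chain of three nitrogens, N4, N9 and N5, with a formal plus charge on N9 and a formal minus charge on N5. Beside it stands acrolein, an aldehyde with its double bond between C2 and C6. Which bonds change? You can read two new bonds off the product: N4-C6 forms and N5-C2 forms. C6-C2 drops to a single bond, and N4-N9 drops to a single bond. What do you get? One ring of five atoms, three nitrogens and two carbons, running C2, N5, N9, N4, C6, with no formal charges left on it. In the product, C2 is a stereocentre, bonded to the formyl group, a hydrogen, N5 and C6. The level is B3LYP-D3(BJ)/def2-SVP throughout, and the kind of energy is electronic; each barrier stands above the separated molecules; a solvent model enters by single points alone, on the geometries optimised in the gas phase. The barrier of this step is 10.7 kcal/mol in the gas phase, 11.3 kcal/mol in a conductor-like polarizable continuum model of toluene: the change of medium shifts the barrier by +0.6 kcal/mol. In the class as counted, 759 steps, the median shift of the barrier is +0.9 kcal/mol; eight of ten lie between +0.4 kcal/mol and +1.6 kcal/mol; this step belongs to those counted and lies within that span. Should a further step of the class come up, the class's rule gives that step's barrier in the conductor-like model of toluene as the one in the gas phase plus 0.9 kcal/mol, in most cases within 0.7 kcal/mol, the farthest that the span runs from its median; the margin is on the shift alone, not on how true the continuum model is; more than half of the median shift is margin here (0.7 kcal/mol of 0.9 kcal/mol): the direction carries to a further step, the size much less so. For the step at hand, 10.7 kcal/mol plus 0.9 kcal/mol gives 11.6 kcal/mol, and the calculation in the conductor-like model of toluene has 11.3 kcal/mol, so that 0.3 kcal/mol lies between the two, inside the margin; the barrier in the gas phase, left as it is, lies 0.6 kcal/mol from the value computed in the conductor-like model of toluene.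

How often such an estimate holds was counted on some computed cases of the class; for further cases it may hold less often.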